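Question: follow the rearrangement of `C[C:1]1=[CH:4][CH:5]2[N:7](C)[N:6]12` to `Cc1ccn(C)n1` along its path and say where the transition state lies and how high the barrier is.

Answer. One bond has to go, and none has to be made: C5-N6 breaks. With labels the reactant is `C[C:1]1=[CH:4][CH:5]2[N:6]1[N:7]2C` and the product is `C[c:1]1[cH:4][cH:5][n:7](C)[n:6]1`. In the reactant C5, N6 and N7 make up a ring of three atoms, and this small ring shares the edge C5-N6 with a ring of four atoms made of C1, C4, C5 and N6. C1 carries a methyl group and N7 carries the other one. Once the shared edge is gone, the five labelled atoms are left as one ring of five, in which N6 is still tied to C1 and N7, and C5 is still tied to C4 and N7. The drawn double bond of the reactant lies between C1 and C4. The product is drawn with delocalised bonds around the whole ring. The reacting atoms at the transition state form the ring of three, C5, N6 and N7.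

Three things are open. How does the path run? Where on it does the transition state come? How high is the barrier?

Two conventions are needed for what comes next: the level is B3LYP-D3(BJ)/def2-SVP in the gas phase and the energies are given in electronic energy, unless something else is named; a barrier is counted from the minimum at the reactant end of the path. Further, the charges are IAO charges and the bond orders are of Wiberg's kind, in the IAO basis.

On the course of the path, the calculation gives that the path runs in one stage.

The thing to watch in the molecule is the shared edge, its length and its bond order, with the energy beside it. A point in the middle part of the stretch comes up now: at 46% of the stretch of the path in which the bonds change the electronic energy at B3LYP-D3(BJ)/def2-SVP in the gas phase is 18.8 kcal/mol above the minimum at the reactant end of the path, with C5-N6 at 1.76 Å (bond order 0.76).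

How far along is the breaking bond when its change is measured against the whole stretch? The calculation gives that C5-N6 is half changed at 73% of the stretch of the path in which the bonds change.

Where is the top? According to the calculation, the transition state comes at 79% of that stretch. There is a second way to place it, and judged by how far the bond changes have come, the transition state is central.

How high is that top? The calculation gives a barrier of 25.4 kcal/mol in electronic energy above the minimum at the reactant end of the path at B3LYP-D3(BJ)/def2-SVP in the gas phase. A single-point energy on the same geometries gives a barrier of 27.1 kcal/mol in electronic energy above the minimum at the reactant end of the path at ωB97M-V/def2-TZVP//B3LYP-D3(BJ)/def2-SVP in the gas phase.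

What remains is to look at the shared edge once more on the product side of the top, close to the end of the stretch, where the calculation finds that at 96% of the stretch of the path in which the bonds change the electronic energy at B3LYP-D3(BJ)/def2-SVP in the gas phase is 21.5 kcal/mol above the minimum at the reactant end of the path, with C5-N6 at 1.97 Å (bond order 0.23).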